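Three groups sit at or next to the reacting atoms in `C1CC1[N+:8](=[CH2:5])[O-:3].FC(F)(F)[C:2]#[C:1]C(F)(F)F>>FC(F)(F)[C:2]1=[C:1](C(F)(F)F)[O:3][N:8](C2CC2)[CH2:5]1`: a cyclopropyl group on N8 and one trifluoromethyl group on each of C1 and C2. The step drawn here, read from left to right, is a 1,3-dipolar cycloaddition of a nitrone to an alkyne.

The nitrone `[CH2:5]=[N+:8]([O-:3])C1CC1` carries its formal positive charge on N8 and its formal negative charge on O3. Its carbon end, C5, is a methylene end, with two hydrogens and the double bond to N8. O3 is terminal and bears no group. N8 joins O3, C5 and a ring carbon of the cyclopropyl group. The alkyne `FC(F)(F)[C:2]#[C:1]C(F)(F)F` has a triple bond between C1 and C2 and no hydrogen on either atom; each of the two is bonded to the carbon of its trifluoromethyl group. The same group stands at each end, so the alkyne as drawn is symmetric, and C1 and C2 are told apart by their partners in the product: C1 bonds to O3 and C2 bonds to C5.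

Two bonds form in this step: C5-C2 joins the methylene end to one alkyne carbon, and O3-C1 joins the oxygen to the other. C5-N8 drops to a single bond. C2-C1 goes from the triple bond of the alkyne to the double bond of the product. N8-O3 is drawn as a single bond on both sides, and no bond is drawn as breaking. At the saddle point the reacting atoms form a ring of five atoms.

The formal charges of the nitrone are gone in the product `FC(F)(F)[C:2]1=[C:1](C(F)(F)F)[O:3][N:8](C2CC2)[CH2:5]1`, where N8 is neutral and bonded to O3, C5 and the cyclopropyl group. There the atoms are linked in the order C2, C1, O3, N8, C5 and back to C2. C1 carries O3 and its trifluoromethyl group, C2 carries C5 and its trifluoromethyl group, and C5 keeps its two hydrogens as a methylene link between N8 and C2. The cyclopropyl group is drawn unchanged, its three-membered ring intact.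

Counted from the complex of the two partners, the energies are electronic, at B3LYP-D3(BJ)/def2-SVP in the gas phase; how far a bond has come is measured by the share made of its change in Wiberg bond order from end to end of the path. The step has a barrier of 7.1 kcal/mol and a reaction energy of -45.8 kcal/mol. The saddle point in numbers: C5-C2 2.21 Å (bond order 0.32) and O3-C1 2.09 Å (bond order 0.30). 29%: so far, on the mean, the two forming bonds have come at the saddle point; over 223 steps of the class, computed alike, the median is 31%, and the middle eight tenths run from 28% to 33%: this step lies at the lower edge of that span, within a point of its end. Up to a reaction energy of -43.3 kcal/mol, their median, these steps make up the more downhill half, with saddle points at a median of 29%; the other half at 32%: in this class the bonds have come less far at the saddle points of the more downhill steps; this step is of the more downhill half. From class to class: of the 87 classes computed alike, the third whose median reaction energies are the most downhill (-107.9 kcal/mol to -31.5 kcal/mol) has its classes' saddle points at a median of 27%, the middle third 39%, the third at the uphill end (-9.5 kcal/mol to +39.7 kcal/mol) 51%; this step's class, at -43.3 kcal/mol, is of the first third; for related steps textbooks know this direction, the more downhill the earlier the saddle point, as the Hammond postulate. In this step's class the bonds have come within 3 points of the class's median in eight of ten or more of the steps: so much to allow for on a next step of the class; less far the more downhill that next step is.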